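Question: for the rearrangement `CC(C)C[CH2:5][N+:8]#[C-:9]>>CC(C)C[CH2:5][C:9]#[N:8]`, how high is the barrier, and where does the transition state stand between the two sides? The answer is wanted in one convention: barriers are counted from the reactant as the data set optimised it on its own; unless something else is named they are given in electronic energy, in the gas phase, at B3LYP-D3/TZVP. The energies are the RGD1 data set's own, at B3LYP-D3/TZVP; the set assigned the saddle point to this reaction with a trained classifier and reports no path followed from it at a DFT level; bond orders and charges are ours, at B3LYP-D3(BJ)/def2-SVP on the data set's geometries.

Solution. Read the structures as drawn. In the reactant `[C-:9]#[N+:8][CH2:5]CC(C)C` the methylene carbon C5 is bonded to N8, which bears a formal positive charge and is triply bonded to the terminal C9, which bears a formal negative charge. In the product `CC(C)C[CH2:5][C:9]#[N:8]` the same methylene carbon is bonded to C9, the triple bond between C9 and N8 is drawn as it was, and the formal charges are gone. Two bonds change: C5-N8 breaks and C5-C9 forms. The isobutyl remainder of the chain is drawn alike on both sides. C5, N8 and C9 are the only reacting atoms, so the transition state is a ring of three atoms, with C5 bridging the two ends of the triple bond.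

What should that ring look like? The forecaster pictured C5 bound weakly to both partners, so both contacts were expected to be stretched partial bonds. It reasoned that nitrogen is the smaller atom and that the shift should come early relative to the new carbon-carbon bond, so the contact to N8 should be the shorter of the two. The calculation gives C5-C9 at 1.85 Å and C5-N8 at 1.90 Å at the transition state. On the forming bond: the forecast of 2.05 Å for C5-C9 was 0.20 Å too long. On the breaking bond: the forecast of 1.85 Å for C5-N8 was 0.05 Å too short, which counts as a hit.

How far has each bond changed at the saddle point? For what comes next, charges are IAO charges and bond orders are Wiberg bond orders in the IAO basis, at B3LYP-D3(BJ)/def2-SVP on the data set's geometries. The calculation gives a bond order of 0.52 for C5-C9 at the transition state and a bond order of 0.43 for C5-N8. On the shares of change: C5-C9 stands at 47% of its change in bond order, and C5-N8 stands at 59% of its change in bond order. The mean answers the question of position: on average the two forming and breaking bonds stand at 53% of their change in bond order. The calculation also gives a synchronicity of 0.89 at the transition state, and this is a central transition state. How is charge spread over the ring? The calculation finds C5 with a charge of -0.12 e at the transition state, N8 with a charge of -0.22 e and C9 with a charge of -0.10 e.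

How high is the barrier? The forecaster reasoned that the remote branching of the chain should matter little at the reacting centre, so the barrier should be close to that of the simplest alkyl analogues. It thought that a strong release of energy would keep the barrier from being large, and that a shift of this kind should be reachable on heating. For the energy balance the calculation gives a reaction energy in electronic energy at B3LYP-D3/TZVP in the gas phase (between the molecules of the two sides, each as the data set optimised it on its own) that comes to -21.7 kcal/mol. For the forward step it gives a 42.3 kcal/mol barrier in electronic energy at B3LYP-D3/TZVP in the gas phase (above the reactant as the data set optimised it on its own). On that height: the blind forecast of 39.0 kcal/mol for the barrier in electronic energy at B3LYP-D3/TZVP in the gas phase (above the reactant as the data set optimised it on its own) was 3.3 kcal/mol too low. The way back from the nitrile has a 64.0 kcal/mol reverse barrier in electronic energy at B3LYP-D3/TZVP in the gas phase (above the product as the data set optimised it on its own).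

In short: a barrier of 42.3 kcal/mol in electronic energy at B3LYP-D3/TZVP in the gas phase (above the reactant as the data set optimised it on its own); a central transition state.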